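Look at the groups around the reacting atoms in this drawing: `COC[C:7]([C-:9](S(C)(=O)=O)[N+:6](C)=[CH2:5])=[O:4]>>COC[C:7]1=[C:9](S(C)(=O)=O)[N:6](C)[CH2:5][O:4]1`. As drawn, from left to right, this step is a ring closure of an acyl azomethine ylide to a 4-oxazoline. On the left, C9 carries a formal negative charge and a methylsulfonyl group, and it is bonded to both N6 and C7. N6 carries a formal positive charge and a methyl group, and a double bond joins it to C5, a methylene end. C7 is a carbonyl carbon: O4 is its oxygen, and its other neighbour is the methylene of a methoxymethyl group. So you have a carbonyl group on one side of C9 and a carbon-nitrogen double bond on the other, with O4 and C5 at the two outer ends of that chain.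

Now compare the right-hand side. O4 and C5 are bonded there, so C5-O4 is the new bond, and it closes the chain into a ring. The product as drawn holds a five-membered ring with one oxygen and one nitrogen in it. In the drawing, C7-O4 drops to a single bond, N6-C5 drops to a single bond, and C9-C7 rises to a double bond. The formal charges on C9 and N6 are gone on that side. C9 keeps its methylsulfonyl group, N6 its methyl group and C7 its methoxymethyl group.

Now we go along the path, and you need two conventions for that. The setting, unless another is named: electronic energy, B3LYP-D3(BJ)/def2-SVP, the gas phase, with a barrier measured from the minimum at the reactant end of the path. The charges are IAO charges and the bond orders are of Wiberg's kind, in the IAO basis. Keep your eye on the atoms of the new bond. Take C5-O4: 2% of the way along the stretch of the path in which the bonds change, the electronic energy at B3LYP-D3(BJ)/def2-SVP in the gas phase lies 1.6 kcal/mol above the minimum at the reactant end of the path; C5-O4 measures 2.43 Å (bond order 0.15).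

Where does the transition state lie? The transition state comes at 49% of the stretch of the path in which the bonds change. And how high is it? The calculation gives a 4.2 kcal/mol barrier in electronic energy above the minimum at the reactant end of the path at B3LYP-D3(BJ)/def2-SVP in the gas phase. Beside it stands a 1.9 kcal/mol barrier in electronic energy above the minimum at the reactant end of the path at ωB97M-V/def2-TZVP//B3LYP-D3(BJ)/def2-SVP in the gas phase. How far has the bond change come at that point? Judged by how far the bond change has come at the transition state, 36% (under 40% early, over 60% late), the transition state is early; the per cent of the stretch says where it lies on the way, which is another measure. The path runs in one stage.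

Where on the stretch does C5-O4 stand midway in its change? C5-O4 is half changed at 60% of the stretch of the path in which the bonds change. Turn to C5-O4 once more: 100% of the way along the stretch of the path in which the bonds change, the electronic energy at B3LYP-D3(BJ)/def2-SVP in the gas phase lies 6.1 kcal/mol below the minimum at the reactant end of the path; C5-O4 measures 1.48 Å (bond order 0.87). At 100% of that stretch the path is not yet at its end: the energy there lies 2.0 kcal/mol above the minimum at the product end of the path. In the calculation the step carries a -8.1 kcal/mol reaction energy in electronic energy between the minima at the two ends of the path at B3LYP-D3(BJ)/def2-SVP in the gas phase.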